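Let us begin with what sits around the reacting atoms in `O=C1Nc2c(ccc(c2)C(F)(F)F)[C@]1(c1cc(-c2ccccc2)c[c:2]c1OC[CH:7]=[CH2:5])O>>c1cc(ccc1)-c1cc([C@]2(O)c3ccc(C(F)(F)F)cc3NC2=O)c2OC[C@H:7]([CH2:5])[c:2]2c1`. C2 is a ring carbon with no hydrogen on it, and its ring neighbour carries the ether oxygen. That oxygen-bearing carbon lies between C2 and the ring carbon that holds the oxindole with its hydroxy group. A phenyl group stands on the same ring, and the trifluoromethyl group lies on the oxindole. C7 is the inner carbon of the allyl group, and C5 is its terminal methylene.

The drawing shows an attack of an aryl radical on an allyl group that makes a five-membered ring. The bond C7-C2 forms, and C5-C7 drops to a single bond. In the product, C5 is a methylene group bonded to C7 alone.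

What would we expect from these structures? The forecaster reasoned that a high-energy radical orbital on C2 would make the step strongly exothermic. The forecaster argued that a strong sigma bond replacing a weak pi bond should add to this. Such a step should have an early transition state with a long forming bond and little alkene distortion. The forecaster judged that folding the chain would be the main cost.

Now the transition state. We put on the board C7-C2 measuring 2.31 Å in the transition structure and C5-C7 measuring 1.34 Å in the transition structure. The forecast of 2.30 Å for C7-C2 was 0.01 Å too short. Over on the reactant side we have C5-C7 measuring 1.32 Å at the reactant end of the path. In the product we read C7-C2 measuring 1.52 Å at the path's end and C5-C7 measuring 1.48 Å at the product end.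

What is the barrier? Numbers mean gas-phase electronic energy, measured from the minimum on the reactant side. A neural network potential named OrbMol v2 yielded both energies and geometries. The computation yields a barrier that comes to 3.0 kcal/mol. The blind forecast of 5.5 kcal/mol for the barrier was 2.5 kcal/mol too high. And where does the step finish? We close on a -33.6 kcal/mol reaction energy between the path's two minima. The barrier rests on one initial conformer. The potential was built to copy ωB97M-V/def2-TZVPD.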